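Read the groups at the reacting atoms straight off the drawing: `CC(C)(C)c1c[n:6][c:1]([N:3]=[N+:7]=[N-:2])cn1>>CC(C)(C)c1c[n:6]2[c:1](cn1)[n:3][n:7][n:2]2`.

The step drawn here, read from left to right, is an azide-tetrazole ring closure.

What do you find on C1 of the reactant? It carries the azide chain: C1 is bonded to N3, then comes N7 with a formal positive charge, then N2 at the end of the chain with a formal negative charge. Beside C1 stands the ring nitrogen N6, which has two neighbours, both in the ring. And the tert-butyl group? It sits on the ring carbon one atom removed from N6, with a ring CH between them. The ring itself is a pyrazine: six atoms, with a second nitrogen opposite N6.

Which bond has to form? N6-N2 forms, and the end of the chain is now bonded to the ring nitrogen. C1-N3, drawn single in the reactant, gains double-bond character. What do you see in the product? It has no formal charges. A five-membered ring of four nitrogens and one carbon is fused to the six-membered ring. The two rings share C1 and N6.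

Every structure stays as optimised in the gas phase; a solvent model changes the energy alone; all barriers rest on electronic energies from B3LYP-D3(BJ)/def2-SVP; each barrier stands above the reactant at its lowest located minimum. From the gas phase to a conductor-like polarizable continuum model of toluene this step's barrier goes from 21.2 kcal/mol to 20.5 kcal/mol; that makes a shift of -0.7 kcal/mol. Among the steps counted for the class, 414 in all, the same change of medium shifts the barrier by -0.6 kcal/mol in the median, and by -0.9 kcal/mol to -0.2 kcal/mol in eight of ten; this step is one of the counted; it lies within that span. Where a further step of this class comes in, take 0.6 kcal/mol off the value in the gas phase, and the result estimates that step's barrier in the conductor-like model of toluene, in most cases within 0.4 kcal/mol (so far does the span reach from its median); the margin takes up the spread of the shift: how near a continuum model comes to a real solvent is another matter; the margin of this class is larger than half of its median shift (0.4 kcal/mol against 0.6 kcal/mol): in eight of ten counted steps the barrier shifts the same way, by -0.9 kcal/mol at one end and -0.2 kcal/mol at the other. On the present step 21.2 kcal/mol less 0.6 kcal/mol comes out at 20.6 kcal/mol; the calculation in the conductor-like model of toluene gives 20.5 kcal/mol; the two lie 0.1 kcal/mol apart, inside the margin; the barrier in the gas phase, left as it is, lies 0.7 kcal/mol from the value computed in the conductor-like model of toluene.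

How often such an estimate holds was counted on some computed cases of the class; for further cases it may hold less often.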